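`Br[C:6]([CH:4]=[CH2:8])=[CH2:3].O=C1OCC[C:5]1=[CH2:7]`

One group is swapped on the diene: the bromo member has a bromine on C6 in `[CH2:8]=[CH:4][C:6](=[CH2:3])Br`, the methyl member has a methyl group on C6 in `[CH2:8]=[CH:4][C:6](=[CH2:3])C`, and both meet the same partner, `[CH2:7]=[C:5]1CCOC1=O`. Draw the product and the job is plain. C3 forms a new bond to C7, C8 forms a new bond to C5, and a ring of six atoms closes. C6-C3 drops to a single bond, C4-C6 rises to a double bond, and C8-C4 and C5-C7 each drop to a single bond as well. The swapped group stays on C6 throughout, and C6 forms no new bond to another atom. It sits directly next to C3, an atom that gains a bond, while C8, the other diene atom that gains a bond, lies two bonds away from C6.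

A chemist has two things to ask. What does changing this one group do to the barrier? And does it alter how the new bonds come along, C3-C7 beside the group and C8-C5 further away?

For the energies, barriers are counted from the separated molecules; unless something else is named they are given in electronic energy, in the gas phase, at ωB97M-V/def2-TZVP//B3LYP-D3(BJ)/def2-SVP. Taking the barrier, from the methyl member to the bromo member the barrier in electronic energy above the separated molecules at ωB97M-V/def2-TZVP//B3LYP-D3(BJ)/def2-SVP in the gas phase goes down by 1.4 kcal/mol, from 18.0 kcal/mol to 16.6 kcal/mol.

Now the transition states, one member at a time. By bond order is meant the Wiberg bond order in the IAO basis, by charge the IAO charge, at B3LYP-D3(BJ)/def2-SVP. The bond beside the group is C3-C7, and the question there is how far it has come against C8-C5. Starting with the methyl member, C3-C7 is further along than C8-C5 at the transition state of the methyl member, and C8-C5 at the transition state of the methyl member, 2.53 Å, is longer than C3-C7, 2.09 Å. Turning to the bromo member, at the transition state of the bromo member, C3-C7 is further along than C8-C5, and C3-C7 at the transition state of the bromo member, 2.08 Å, is shorter than C8-C5, 2.52 Å.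

Where do the two structures stand along the path? The transition state is early in both members. Next, the atoms at the two new bonds, member against member. The two members are about the same in the C8-C5 distance, the C3-C7 distance, the charge on C8, the charge on C3, the charge on C5 and the charge on C7, all at the transition state.

What remains is the end of the step, the ring with its new double bond. The reaction energy in electronic energy between the separate, relaxed molecules of the two sides at ωB97M-V/def2-TZVP//B3LYP-D3(BJ)/def2-SVP in the gas phase for the bromo member, -49.5 kcal/mol, is lower than that for the methyl member, -48.2 kcal/mol. One more comparison of the barrier remains: the barrier in electronic energy above the separated molecules at B3LYP-D3(BJ)/def2-SVP in the gas phase for the methyl member, 10.9 kcal/mol, is higher than that for the bromo member, 9.5 kcal/mol.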